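Start with what the forecaster could see, and what not. It could see the structures, the bonds that change, the level, the medium and what was asked, and it could see no number of the calculation. You are looking at this reaction: `CC(C)/[CH:3]=[S+:6]/[O-:7].CCO[C:9](C)=[CH2:8]>>CCO[C@:9]1(C)[O:7][S:6][C@@H:3](C(C)C)[CH2:8]1`.

As drawn, from left to right, this step is a 1,3-dipolar cycloaddition of a sulfine (a thiocarbonyl oxide) to an alkene. Partner A is `CC(C)/[CH:3]=[S+:6]/[O-:7]`, which bears C3, S6 and O7, and partner B is `[CH2:8]=[C:9](C)OCC`, which bears C8 and C9.

Read the drawing with me. C3 carries the isopropyl group and a hydrogen, and a double bond joins it to S6. S6 bears the positive charge and holds O7, which bears the negative one. On the other side, C9 carries the ethoxy group and a methyl group, and a double bond joins it to C8, a methylene end. Two bonds form, C3-C8 and O7-C9, and a ring of five atoms closes. C3-S6 drops to a single bond, and C8-C9 drops to a single bond.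

What would you make of that from the drawing alone? The forecaster reasoned that the ethoxy group on C9 would polarize the double bond and make C8 the electron-rich end. It reasoned that C8 should pair with the electrophilic C3 and that O7 should close the ring at C9. The forecaster expected C3-C8 to be well advanced at the saddle point and O7-C9 to stay long. It reasoned that O7 would only need to sit near C9 at that stage. The forecaster concluded that the saddle point should lie on the early side. For the barrier, the forecaster reasoned that entropy would be largely paid in the complex of the two partners. It assumed that the electronic cost of a polarized addition would be low.

Now to the calculation. Where do the two new bonds stand at the saddle point? The optimised structure has C3-C8 measuring 2.15 Å at the transition state. The forecast of 2.15 Å for C3-C8 is exactly the calculated value and counts as a hit. Now the carbon-oxygen contact: the same structure has O7-C9 measuring 2.62 Å. The forecast of 2.65 Å for O7-C9 is 0.03 Å longer than the calculated value and counts as a hit. For scale, you can set beside these C3-C8 measuring 1.53 Å at the product end of the path and O7-C9 measuring 1.42 Å.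

Lengths are one measure, and bond orders are another. Before we use them, note that by bond order is meant the Wiberg bond order in the IAO basis, by charge the IAO charge, at B3LYP-D3(BJ)/def2-SVP. The bonds already present in the two partners carry a bond order of 1.31 for C3-S6 at the transition state, a bond order of 1.46 for C8-C9 and a bond order of 1.11 for S6-O7. For the two forming bonds, the bond order of C3-C8 at the transition state, 0.40, is larger than that of O7-C9, 0.14. How far has each come? C3-C8 has covered 40% of the way to its product bond order at the transition state, and O7-C9 has covered 15% of the way to its product bond order. On average the two forming bonds stand at 27% of their change in bond order. The blind forecast that the transition state would be early holds: the saddle point is early. The path runs in one stage, and along the path O7-C9 lags behind C3-C8.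

Which way does charge go between the partners? Partner B has given up 0.21 e of charge at the transition state, and partner A has taken up 0.21 e of charge at the transition state. On the orbital side, the gap from the HOMO of partner B to the LUMO of partner A at B3LYP-D3(BJ)/def2-SVP, 4.1 eV, is smaller than the gap from the HOMO of partner A to the LUMO of partner B at B3LYP-D3(BJ)/def2-SVP, 7.5 eV.

Now for the energies, and the convention comes with them: unless something else is named, an energy here is a free energy (harmonic, 1 atm) at ωB97M-V/def2-TZVP on geometries from B3LYP-D3(BJ)/def2-SVP in the gas phase, and a barrier is counted from the complex of the two partners. What does it cost each partner to reach this structure? The electronic distortion energy of partner A at B3LYP-D3(BJ)/def2-SVP in the gas phase, 12.3 kcal/mol, and that of partner B, 12.1 kcal/mol, are about the same.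

Look next at the step from end to end, where the calculation has a -29.5 kcal/mol reaction energy in free energy (harmonic, 1 atm) between the minima at the two ends of the path at ωB97M-V/def2-TZVP//B3LYP-D3(BJ)/def2-SVP in the gas phase.

And how high is the climb from the complex? Keeping the structures of the saddle point and of the minima on both sides as B3LYP-D3(BJ)/def2-SVP gave them, the barrier in free energy (harmonic, 1 atm) above the complex of the two partners in the gas phase is 15.7 kcal/mol at B3LYP-D3(BJ)/def2-SVP, 18.4 kcal/mol at B3LYP/6-31G(d), 16.2 kcal/mol at M06-2X/6-311+G(d,p), 19.2 kcal/mol at ωB97X-D/6-311+G(d,p) and 21.9 kcal/mol at ωB97M-V/def2-TZVP. The blind forecast of 17.0 kcal/mol for the barrier in free energy (harmonic, 1 atm) above the complex of the two partners at ωB97M-V/def2-TZVP//B3LYP-D3(BJ)/def2-SVP in the gas phase lies 4.9 kcal/mol under the calculated value. The transition state computed for this step is the endo one; the exo one lies lower in energy. Endo and exo go by the alkene's methyl group here, and not by its ether group.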